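What has to be known about the step `c1c(C)ccc(/C(c2cc3c(cc2)nc(N)n3S(=O)(=O)C(C)C)=C\[C:2]#[CH:6])c1.C1CCCCC1[N:8]=[N+:9]=[N-:7]>>O=S(=O)(C(C)C)n1c(N)nc2c1cc(cc2)/C(c1ccc(cc1)C)=C/[c:2]1[cH:6][n:8](C2CCCCC2)[n:9][n:7]1`? The forecaster thought first that no metal assisted it and that the alkyne was not strongly activated. The forecaster was given the structures, the changing bonds, the method and the questions, but no number.

The reaction is a cycloaddition of an azide to a terminal alkyne that gives the 1,4-triazole. In the substrate, C6 is the terminal alkyne carbon and bears hydrogen, while C2 is the internal alkyne carbon and is joined to the alkenyl group. In the cyclohexyl azide, N8 carries the ring and N7 is the terminal nitrogen. C6-N8 forms, and C2-N7 forms.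

How high should the barrier be? The forecaster reasoned that the barrier had to pay for bending both the azide and the alkyne. The conjugated alkenyl group should help slightly by delocalising electron density. The forecaster judged the sulfonyl aminobenzimidazole too remote to have more than a small influence. Dispersion attraction between the cyclohexyl ring and the substrate should lower the value a little further. The forecaster concluded that the barrier should lie slightly below that of a simple azide and a small alkyne.

Which forming bond should be the shorter at the saddle point? The forecaster expected C6-N8 to be the shorter one. The forecaster reasoned that C6 bore only hydrogen and could approach closely. Bonding at C6 should leave developing character on C2, where the alkenyl group could stabilise it. It reasoned that C2 was substituted and conjugated and that N7 should stay further away.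

Behind both energies and geometries stands OrbMol v2, which is a neural network potential. The potential imitates ωB97M-V/def2-TZVPD. Geometries and energies both include a correction from a small network trained on like steps at the potential's target DFT level. Gas-phase electronic energy is meant, counted from the separated molecules.

How large is the barrier, then? The calculation arrives at a barrier of 19.5 kcal/mol. The blind forecast of 17.0 kcal/mol for the barrier was 2.5 kcal/mol too low. The reaction itself has a reaction energy of -75.9 kcal/mol between the isolated, relaxed molecules of both sides. A single starting conformer stands behind the barrier.

Bonding comes next. Bond orders (Wiberg) and charges stem from GFN2-xTB. What does the saddle point show for the contacts that become new bonds? The computed structure has a bond order of 0.28 for C6-N8 in the transition structure and a bond order of 0.22 for C2-N7. And what of the bonds inside the reactants? The same structure has a bond order of 2.52 for C6-C2 at the saddle in the alkyne, then a bond order of 1.47 for N8-N9 and a bond order of 2.09 for N9-N7 in the azide.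

What remains is distance. The triazole ring shows C6-N8 at 1.35 Å in the path's last minimum and C2-N7 measuring 1.36 Å in the path's last minimum. How close do these atoms stand at the transition state? For the terminal carbon the computed structure has C6-N8 measuring 2.08 Å at the transition state. The guess of 2.06 Å for C6-N8 lay 0.02 Å too short. At the internal carbon the calculation gives C2-N7 at 2.23 Å in the transition state. The forecast of 2.22 Å for C2-N7 proved 0.01 Å too short.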